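`COC(=O)[C:9](C#N)=[N+:1]=[N-:6].CO[CH:5]=[CH2:2]`

Look at the ring in which everything happens: C9, N1, N6, C5 and C2, five atoms in all. Three of them come from the diazo compound `COC(=O)[C:9](C#N)=[N+:1]=[N-:6]`, where C9 carries a methyl ester group and a cyano group and is joined to N1, which in turn is joined to the terminal N6. The other two come from methyl vinyl ether, `CO[CH:5]=[CH2:2]`, where C5 bears the methoxy group and C2 is the methylene end. The product is `COC(=O)[C@@:9]1(C#N)[N:1]=[N:6][C@H:5](OC)[CH2:2]1`, a five-membered ring with a nitrogen-nitrogen double bond.

What has to happen to the bonds? Read it off the drawings. C9-C2 forms and N6-C5 forms, and these two new bonds close the ring. C9-N1 drops to a single bond, and C2-C5 drops to a single bond as well. So the carbon that holds the ester and the cyano group meets the methylene end, while the terminal nitrogen meets the carbon that holds the methoxy group.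

That leaves you with questions that the drawings cannot settle. How high is the barrier? Where on the path does the transition state lie? And how do the two new bonds stand relative to each other as you walk along?

You need two conventions for the walk. On the bonds, bond orders are Wiberg bond orders in the IAO basis and charges are IAO charges. On the energies, what follows is electronic energy at B3LYP-D3(BJ)/def2-SVP in the gas phase wherever nothing else is named, with each barrier counted from the complex of the two partners.

Start at the reactant end and look at the two gaps that must close, one between the carbons and one between nitrogen and carbon. 1% into the stretch of the path in which the bonds change, the electronic energy at B3LYP-D3(BJ)/def2-SVP in the gas phase stands at 14.6 kcal/mol above the complex of the two partners; C9-C2 is 2.62 Å long (bond order 0.05), N6-C5 is 2.55 Å long (0.05).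

Where is the top? In the calculation, the transition state lies at 41% of the stretch of the path in which the bonds change. Is that nearer to one end in terms of the bonds themselves? Judged by how far the bond changes have come, the transition state is early. Now compare the two new bonds at that spot: at the transition state, C9-C2 and N6-C5 are about equally far along.

Does the path show any pause on the way? The computed answer is that along the path the bonds change in one stage.

Keep your eye on the same two gaps and move on past the top, toward the product side. 51% into the stretch of the path in which the bonds change, the electronic energy at B3LYP-D3(BJ)/def2-SVP in the gas phase stands at 25.2 kcal/mol above the complex of the two partners; C9-C2 is 2.06 Å long (bond order 0.53), N6-C5 is 2.07 Å long (0.48).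

You can also ask of each new bond where its own midpoint falls. For the carbon-carbon bond, C9-C2 is half changed at 49% of the stretch of the path in which the bonds change. For the nitrogen-carbon bond, N6-C5 is half changed at 50% of that stretch.

Finally, how high is the hill you have just crossed? The optimised saddle point corresponds to a barrier of 26.8 kcal/mol in electronic energy above the complex of the two partners at B3LYP-D3(BJ)/def2-SVP in the gas phase. A single-point energy on the same geometries yields a barrier of 29.3 kcal/mol in electronic energy above the complex of the two partners at ωB97M-V/def2-TZVP//B3LYP-D3(BJ)/def2-SVP in the gas phase.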